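The bonds that have to be made and broken are read off the labelled reaction `C=CC[N+:2](=[CH2:6])[O-:3].CO/[CH:4]=[CH:7]/C>>C=CC[N:2]1[CH2:6][C@H:7](C)[C@@H:4](OC)[O:3]1`. The step drawn here, read from left to right, is a 1,3-dipolar cycloaddition of a nitrone to an alkene. The nitrone `C=CC[N+:2](=[CH2:6])[O-:3]` is the left-hand partner: its N2 carries a positive formal charge and an allyl group, its O3 carries a negative formal charge, and N2 is double-bonded to the methylene carbon C6. The alkene `CO/[CH:4]=[CH:7]/C` has its double bond between C4 and C7. C4 carries a methoxy group and one hydrogen, C7 carries a methyl group and one hydrogen, and the two groups are drawn trans across that double bond. Two new bonds appear on the product side, both between the partners: C6-C7 forms, joining the methylene end of the nitrone to the methyl-bearing alkene carbon, and O3-C4 forms, joining the nitrone oxygen to the methoxy-bearing carbon. C6-N2 drops to a single bond, and C7-C4 drops to a single bond. The product `C=CC[N:2]1[CH2:6][C@H:7](C)[C@@H:4](OC)[O:3]1` is one molecule with a five-membered ring of N2, C6, C7, C4 and O3, and the formal charges of N2 and O3 are gone from it. In the product C4 is bonded to two oxygen atoms, O3 and the methoxy oxygen. C7 and C4 are stereocentres there, each drawn with a defined configuration. In this class two molecules become one; energies, geometries and harmonic frequencies alike come from B3LYP-D3(BJ)/def2-SVP, gas phase; the two reaction energies told here are taken between the separate, relaxed molecules of the two sides, as the product side's energy less the reactant side's. This step's reaction energy: -36.6 kcal/mol in electronic energy, -32.5 kcal/mol with zero-point energy; the correction is +4.1 kcal/mol. Zero-point energy is what vibrations hold even at absolute zero; one molecule made from two has more vibrations than the two had together. Over all 22,029 computed steps in which two molecules become one, whatever their class, none larger than 28 non-hydrogen atoms, around a median of +4.5 kcal/mol, four in five of the corrections lie from +3.4 kcal/mol to +5.6 kcal/mol; for a step whose class is not counted, that gives: electronic reaction energy plus 4.5 kcal/mol, margin 1.1 kcal/mol. That margin comes from the classes counted, most of them cycloadditions, and holds less often outside them. In this class by itself 494 steps are counted: a median correction of +4.2 kcal/mol, with four in five from +3.6 kcal/mol to +4.7 kcal/mol; this step lies inside that range. On a further step of the class the estimate of the reaction energy with zero-point energy is its electronic reaction energy plus 4.2 kcal/mol, give or take 0.6 kcal/mol, as far as that range reaches from the median; the two margins come from how far the corrections scatter; the error of the level itself is in neither. Here the rule by the count of molecules yields -32.1 kcal/mol and the calculation -32.5 kcal/mol: a gap of 0.4 kcal/mol, inside that rule's margin of 1.1 kcal/mol. Worked with the class's median, -36.6 kcal/mol plus 4.2 kcal/mol comes to -32.4 kcal/mol, 0.1 kcal/mol from the computed -32.5 kcal/mol, inside the class's margin of 0.6 kcal/mol; of the two the class's rule lands nearer.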